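Groups at the reacting atoms first, as drawn in `Fc1ccccc1[NH2+:6][BH3-:3].C/[CH:8]=[N:4]/C>>Fc1ccccc1[NH:6][BH2:3].C[CH2:8][NH:4]C`. On the left stands the amine borane `[BH3-:3][NH2+:6]c1ccccc1F`. Its N6 bears an aromatic ring, H6, a further hydrogen with no label, and B3. The ring is a benzene ring of six carbons, and a fluorine sits on the ring carbon next to the one bonded to the nitrogen. Besides N6, B3 bears H3 and two further hydrogens with no label. N6 is drawn with a formal plus charge and B3 with a formal minus charge. The other molecule is the imine `C/[CH:8]=[N:4]/C`. Its C8 bears a methyl group and one hydrogen, its N4 bears a methyl group, and C8 and N4 are joined by a double bond.

As drawn, from left to right, this step is a transfer of two hydrogens from an amine borane to an imine.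

Now the bookkeeping, atom by atom. H6 starts on N6 and ends on N4, so H6-N6 breaks and H6-N4 forms. H3 starts on B3 and ends on C8, so B3-H3 breaks and H3-C8 forms. That makes two bonds that form and two that break, all four of them bonds to hydrogen. The hydrogen taken from nitrogen goes to nitrogen, and the hydrogen taken from boron goes to carbon. C8-N4 drops to a single bond.

On the right, the boron side comes out as `[BH2:3][NH:6]c1ccccc1F`. There N6 keeps the aromatic ring, B3 and its unnamed hydrogen, B3 keeps its two unnamed hydrogens, and neither atom carries a formal charge as drawn. The imine side comes out as the amine `C[CH2:8][NH:4]C`. There C8 bears its methyl group, its original hydrogen, the former H3 and N4, and N4 bears its methyl group, the former H6 and C8. The fluorine, the aromatic ring and the two methyl groups stay attached as they were, and none of their bonds stands among those that change in this step.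

At B3LYP-D3(BJ)/def2-SVP in the gas phase: electronic energies, counted from the complex of the two partners; a bond's progress is the share made of its change in Wiberg bond order between the path's two ends. This step's barrier is 17.2 kcal/mol and its reaction energy -22.0 kcal/mol. The saddle point has H6-N4 at 1.11 Å (bond order 0.66), H3-C8 at 2.11 Å (bond order 0.09), H6-N6 at 1.59 Å (bond order 0.22) and B3-H3 at 1.28 Å (bond order 0.85). The 36 steps of its class, computed alike, have a median of 38% for how far the four forming and breaking bonds have come at the saddle point, and eight of ten lie between 36% and 41%; here it is 40% on the mean: this step lies at the upper edge of that span, within a point of its end. Up to a reaction energy of -19.1 kcal/mol, their median, these steps make up the more downhill half, with saddle points at a median of 38%; the other half at 38%: within a point of each other: in this class the two halves do not part; this step is of the more downhill half. From class to class: of the 87 classes computed alike, the third whose median reaction energies are the most downhill (-107.9 kcal/mol to -31.5 kcal/mol) has its classes' saddle points at a median of 27%, the middle third 39%, the third at the uphill end (-9.5 kcal/mol to +39.7 kcal/mol) 51%; this step's class, at -19.1 kcal/mol, is of the middle third; for related steps textbooks know this direction, the more downhill the earlier the saddle point, as the Hammond postulate. Within 3 points of the median of this step's class: there lie eight of ten or more of its steps, and so much a next step of the class has to allow for.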